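The reactant side shows one chain: a methoxy group bound to a nitrogen that bears one hydrogen, then a stereogenic carbon carrying a methyl group and a second methoxy group. The whole change is `C[O:4][NH:2][C@H:3](C)[O:6]C>>C[O:4][C@H:3](C)[NH:2][O:6]C`. The two methoxy oxygens exchange places across the nitrogen-carbon bond: N2-O6 and C3-O4 form, N2-O4 and C3-O6 break, and the reacting atoms form a ring of four atoms at the transition state.

Reactant end of the path, transition state, product end: in that order, the Wiberg orders (IAO basis, at B3LYP-D3(BJ)/def2-SVP) of the bonds that change: N2-O6 0.05, 0.42, 0.96; C3-O4 0.02, 0.33, 0.97; N2-O4 0.98, 0.41, 0.04; C3-O6 0.97, 0.37, 0.02. C3-O6 is the bond from the stereogenic carbon to its own methoxy oxygen, and C3-O4 joins that carbon to the oxygen that starts on nitrogen; in the calculation, among the bonds that form or break the one furthest along at the transition state is C3-O6, which breaks, at 62% of its change in bond order; the one least far along is C3-O4, which forms, at 33%. C3-O4 and C3-O6 make up 34% and 33% of the stretching of the four forming and breaking bonds in the transition state's imaginary mode (824i cm-1): the largest shares.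

Again reactant end, transition state, product end of the path: the labelled atoms' IAO charges, at B3LYP-D3(BJ)/def2-SVP, in e: N2 -0.24, -0.20, -0.25; O4 -0.30, -0.46, -0.38; C3 0.20, 0.25, 0.21; O6 -0.39, -0.45, -0.33. O4 is the methoxy oxygen drawn on nitrogen in the reactant and on the stereogenic carbon in the product, with its methyl group kept throughout; on the way to the transition state O4 has become more negative by 0.16 e: the largest such shift among the labelled atoms. Taken together, the labelled atoms bear more charge, whatever its sign, at the transition state than at either end of the path. Added up over the changing bonds that end at one atom, the Wiberg orders at the reactant end of the path, at the transition state and at the product end come to: O4 (C3-O4 and N2-O4): 1.00, 0.74, 1.01, lowest at the transition state. For this exchange of the two methoxy oxygens between N2 and C3 the computed path has a barrier of 78.8 kcal/mol in electronic energy above the minimum at the reactant end of the path at ωB97M-V/def2-TZVP//B3LYP-D3(BJ)/def2-SVP in the gas phase.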